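The ring of atoms in which the bonds change comes straight from the reaction as drawn: `c1ccc([N+:6](=[CH2:9])[O-:5])cc1.C[C:7]#[C:8]Br>>C[C:7]1=[C:8](Br)[O:5][N:6](c2ccccc2)[CH2:9]1`.

The step drawn here, read from left to right, is a 1,3-dipolar cycloaddition of a nitrone to an alkyne.

Which atoms make up that ring? At the saddle point the reacting atoms form a ring of five: C9, N6 and O5 from the nitrone, C7 and C8 from the alkyne. Each partner gives a different share of it. The nitrone gives a chain of three atoms, and the alkyne gives the two carbons of its triple bond.

What are the two molecules? The nitrone `[CH2:9]=[N+:6]([O-:5])c1ccccc1` has a carbon-nitrogen double bond between C9 and N6, and O5 is bonded to N6. N6 is drawn with a positive formal charge, O5 with a negative one. The alkyne `C[C:7]#[C:8]Br` is a short chain with a triple bond between C7 and C8.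

Which new bonds appear? Two bonds form. C9-C7 forms between the carbon end of the nitrone and one alkyne carbon. O5-C8 forms between the oxygen end of the nitrone and the other alkyne carbon. These two new bonds close the chain C9, N6, O5 onto C7 and C8.

What happens to the bonds already there? C9-N6 drops to a single bond. C7-C8 drops to a double bond. The bond between N6 and O5 is drawn single on both sides of the arrow. The product `CC1=C(Br)ON(c2ccccc2)C1` is drawn with neither formal charge.

What sits at the reacting atoms? C9 is a methylene end, with two hydrogens and nothing else beyond N6. N6 bears a phenyl group, which stands next to both C9 and O5 and stays on N6 in the product. O5 bears no group of its own. On the alkyne, C7 bears a methyl group and C8 bears a bromine atom.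

How do these groups end up? The methyl-bearing carbon C7 is bonded to the methylene carbon C9. The bromine-bearing carbon C8 is bonded to O5, and the double bond of the product runs between C7 and C8.

How far a bond has come means the share that it has made of its change in Wiberg bond order between the path's two ends; energies are electronic, at B3LYP-D3(BJ)/def2-SVP, in the gas phase, counted from the complex of the two partners. The barrier comes to 13.1 kcal/mol, the reaction energy to -49.5 kcal/mol. The saddle point has C9-C7 at 2.28 Å (bond order 0.28) and O5-C8 at 2.18 Å (bond order 0.25).

On the mean the two forming bonds have come 27% of their way at the saddle point; the 223 steps of its class computed alike show a median of 31%, eight of ten between 28% and 33%: this step lies at the lower edge of that span, within a point of its end. Cut in two at their median reaction energy, -43.3 kcal/mol, these steps part so: the more downhill half has its saddle points at a median of 29%, the other half at 32%: in this class the bonds have come less far at the saddle points of the more downhill steps; this step is of the more downhill half. Over 87 classes computed alike the classes' saddle points lie at a median of 27% in the most downhill third of the classes, by their median reaction energies (-107.9 kcal/mol to -31.5 kcal/mol), of 39% in the middle third and of 51% in the third at the uphill end (-9.5 kcal/mol to +39.7 kcal/mol); this step's class, at -43.3 kcal/mol, stands in the first third; for related steps textbooks know this direction, the more downhill the earlier the saddle point, as the Hammond postulate. Eight of ten or more of the steps of this step's class keep within 3 points of its median; allow for as much on a next step of the class; less far the more downhill that next step is.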